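`CC(=O)/[CH:3]=[N+:5](/C)[O-:8].CCO[C:6]#[CH:1]>>CCO[C:6]1=[CH:1][O:8][N:5](C)[C@@H:3]1C(C)=O`

`C=C/[CH:3]=[N+:5](/C)[O-:8].CCO[C:6]#[CH:1]>>C=C[C@H:3]1[N:5](C)[O:8][CH:1]=[C:6]1OCC`

The two reactions drawn here belong to one class: read from left to right, each is a 1,3-dipolar cycloaddition of a nitrone to an alkyne.

The acetyl member and the vinyl member differ at one place: C3 carries an acetyl group in the acetyl member and a vinyl group in the vinyl member. The rest of the two drawings is the same. Each nitrone has C3 double-bonded to N5, with a methyl group and O8 also on N5, a formal positive charge on N5 and a formal negative charge on O8. The partner in both reactions is ethoxyacetylene, an alkyne with an ethoxy group on C6 and a hydrogen on its end carbon, C1. In both reactions two new bonds form, C3-C6 and O8-C1, and no pair of bonded atoms comes fully apart. C3-N5 drops to a single bond, and C6-C1, a triple bond in the alkyne, is a double bond in the product. The changed group therefore sits directly on an atom that gains a bond. Each product is a neutral five-membered ring of C3, N5, O8, C1 and C6, with the ethoxy group on C6, the methyl group on N5, and the acetyl or vinyl group of its member on C3.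

Which barrier is the lower is said only for gaps over 1.0 kcal/mol; the zero of both barriers is the separated molecules; one set of geometries, from the gas phase, serves both media; the numbers compared are electronic energies at B3LYP-D3(BJ)/def2-SVP.

In the gas phase the barrier is 9.5 kcal/mol for the acetyl member and 11.5 kcal/mol for the vinyl member, a gap of 2.0 kcal/mol with the acetyl member as the lower.

The barriers in a conductor-like polarizable continuum model of acetonitrile are 13.5 kcal/mol for the acetyl member and 15.7 kcal/mol for the vinyl member; the acetyl member's is the lower by 2.2 kcal/mol.

Going from the gas phase to the conductor-like model of acetonitrile, the barrier of the acetyl member moves by +4.0 kcal/mol, that of the vinyl member by +4.2 kcal/mol; the gap between the two, counted as the vinyl member's barrier less the acetyl member's, changes from +2.0 kcal/mol to +2.2 kcal/mol, by 0.2 kcal/mol.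

Across 438 counted pairs of 420 reactions in this class, a gap moves by 0.4 kcal/mol in the median where a barrier moves by 4.0 kcal/mol (sizes alone), and by 0.9 kcal/mol or less in eight pairs of ten; where the gap is called in the gas phase, in 285 pairs, the order holds in the conductor-like model of acetonitrile in 244, turns in 2 and is too close to call in 39; this pair is among those counted.

Turning to a further pair of the class, carry the gap over from the gas phase to the conductor-like model of acetonitrile unchanged and allow 0.9 kcal/mol, which covers eight cases of ten; a barrier by itself moves by 4.0 kcal/mol in the median, at least twice as far as a gap (0.4 kcal/mol); how true the continuum model is lies outside these numbers.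

This pair's own move of the gap, 0.2 kcal/mol, lies within the 0.9 kcal/mol that covers eight cases of ten; the acetyl member has the lower barrier in the gas phase and in the conductor-like model of acetonitrile alike: the order holds.

How often such an estimate holds was counted on some computed cases of the class; for further cases it may hold less often.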